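Start with what has to be made and broken between the labelled atoms: `C[C:7]#[N+:6][CH2-:4].CC(=O)[C:9](C)=[CH2:2]>>CC(=O)[C@:9]1(C)[CH2:4][N:6]=[C:7](C)[CH2:2]1`. As drawn, from left to right, this step is a 1,3-dipolar cycloaddition of a nitrile ylide to an alkene. Two bonds form, C7-C2 and C4-C9, and C2-C9 drops to a single bond; no pair of atoms bonded on the left is parted on the right. The ylide `[CH2-:4][N+:6]#[C:7]C` brings C4, a methylene carbon with the formal negative charge, and C7, a carbon with a methyl group; between them stands N6 with the formal positive charge, triply bonded to C7. The alkene `[CH2:2]=[C:9](C)C(C)=O` is also a ketone: C2 is its bare methylene end, and C9 carries a methyl group and the acetyl group. Of the two ways of pairing these ends, the drawing has the methylene end C2 on C7 and the substituted carbon C9 on C4. The product `CC(=O)[C@:9]1(C)[CH2:4][N:6]=[C:7](C)[CH2:2]1` is one neutral molecule with a five-membered ring of C9, C4, N6, C7 and C2. The triple bond at N6 is a double bond to C7 there, and the formal charges are gone. C9 now has four different carbon groups on it, and the drawing gives one configuration at that centre. The class is one in which two molecules become one; each reaction energy is the difference between the separate, relaxed molecules of the two sides: what the product side has, less what the reactant side has; everything here is at B3LYP-D3(BJ)/def2-SVP in the gas phase, the geometries and harmonic frequencies too. This step has an electronic reaction energy of -68.7 kcal/mol; with zero-point energy it stands at -63.1 kcal/mol: a correction of +5.6 kcal/mol. Every vibration keeps some energy even at absolute zero, its zero-point energy; one molecule made from two has more vibrations than the two had together. Whatever the class, over 22,029 computed steps in which two molecules become one, the largest with 28 non-hydrogen atoms, the corrections have their median at +4.5 kcal/mol; +3.4 kcal/mol to +5.6 kcal/mol holds four in five; where no class is known, add 4.5 kcal/mol to the electronic reaction energy and keep a margin of 1.1 kcal/mol. That count is mostly of cycloadditions, though, and a whole class of any kind can lie outside its margin. Within the class, over 262 counted steps, the correction has its median at +6.1 kcal/mol; +5.6 kcal/mol to +6.6 kcal/mol holds four of five; the step told here stands at the lower end of that range. For a further step of the class: add 6.1 kcal/mol to its electronic reaction energy to obtain the one with zero-point energy; margin 0.5 kcal/mol, as far as that range reaches from the median; neither margin says how accurate a reaction energy is at this level: each measures the spread of the correction. This step by the coarser rule: -64.2 kcal/mol, against -63.1 kcal/mol from the calculation, a gap of 1.1 kcal/mol, inside that rule's margin of 1.1 kcal/mol. With the class's median instead, -68.7 kcal/mol plus 6.1 kcal/mol makes -62.6 kcal/mol, 0.5 kcal/mol away from the computed -63.1 kcal/mol, inside the class's margin of 0.5 kcal/mol; the nearer estimate is the class's. With the geometries unchanged, a better level, ωB97M-V/def2-TZVP, gives this step an electronic reaction energy of -76.1 kcal/mol.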